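The forecaster judged that neither reacting end of this chain was strongly activated. The chain and its ring-closed product are drawn as `N#CC[C:5](/[CH:8]=[CH:9]/COC[CH:7]=[CH2:3])=[CH2:6]>>N#CC[C:5]1=[CH:8][C@@H:9]2COC[C@@H:7]2[CH2:3][CH2:6]1`. The step drawn here, read from left to right, is an intramolecular Diels-Alder reaction.

The structures show what has to change. C5-C6 and C9-C8 are drawn double and are joined by the single bond C8-C5, while C7-C3 is the double bond of the vinyl group at the far end of the allyl ether. Two bonds form, C9-C7 and C6-C3. C8-C5 rises to a double bond, and C5-C6, C9-C8 and C7-C3 each drop to a single bond. C9 and C7 are already linked through a carbon, an oxygen and a carbon, so a five-membered oxygen ring closes. The new six-membered carbon ring shares the C9-C7 bond with it, and the cyanomethyl group stands on C5.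

The forecaster reasoned that a saturated carbon insulated the cyanomethyl group from the diene. It argued that this group would do little to polarize the diene. The vinyl group, it thought, offered no withdrawing group either. The barrier should therefore lie in the range of an unactivated cycloaddition. The short tether and the ether oxygen should lower it somewhat, and from this the forecaster arrived at a figure for the barrier. The forecaster expected C9-C7 to be the shorter forming bond, since the tether should hold its two ends close and C7 was the more substituted dienophile carbon. C6-C3, joining the two terminal methylene carbons, should trail as the longer bond. The forecaster reasoned that both distances would stay well above their final bond lengths, and it concluded that the transition state would be central.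

In the calculation, the ring fusion at the saddle point is cis, and the path runs in one stage. For the energies, the level is ωB97M-V/def2-TZVP//B3LYP-D3(BJ)/def2-SVP in the gas phase, the energies are given in electronic energy and a barrier is counted from the reactant at its lowest located minimum, unless something else is named. The calculation gives a 25.8 kcal/mol barrier above the reactant at its lowest located minimum, in electronic energy at ωB97M-V/def2-TZVP//B3LYP-D3(BJ)/def2-SVP in the gas phase. The blind forecast of 27.5 kcal/mol for the barrier in electronic energy above the reactant at its lowest located minimum at ωB97M-V/def2-TZVP//B3LYP-D3(BJ)/def2-SVP in the gas phase came out 1.7 kcal/mol too high, which counts as a hit. For the step as a whole, the computed figure is a -40.9 kcal/mol reaction energy between the reactant and the product, each at its lowest located minimum, in electronic energy at ωB97M-V/def2-TZVP//B3LYP-D3(BJ)/def2-SVP in the gas phase.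

The transition state carries a single imaginary frequency of 475i cm-1. The bond that closes the oxygen ring comes out with a C9-C7 distance of 2.31 Å at the transition state. The forecast of 2.18 Å for C9-C7 came out 0.13 Å too short, which counts as a hit. Between the two methylene ends, the optimised structure has a C6-C3 distance of 2.21 Å. The forecast of 2.32 Å for C6-C3 came out 0.11 Å too long, which counts as a hit. Set side by side, C9-C7 at the transition state, 2.31 Å, is longer than C6-C3, 2.21 Å. The forecast that C9-C7 would be the shorter forming bond does not hold. In the motion across the saddle point, C9-C7 makes up 40% of the stretching of the two forming bonds in the imaginary mode, and C6-C3 makes up 60% of the stretching of the two forming bonds in the imaginary mode. The finished bonds stand at a C9-C7 distance of 1.55 Å at the product end of the path and a C6-C3 distance of 1.53 Å.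

Bond orders give a second view of the same structure, and here by bond order is meant the Wiberg bond order in the IAO basis, by charge the IAO charge, at B3LYP-D3(BJ)/def2-SVP. Within the diene, the saddle point has a bond order of 1.34 for C8-C5 at the transition state, a bond order of 1.52 for C9-C8 and a bond order of 1.48 for C5-C6. The vinyl group contributes a bond order of 1.54 for C7-C3. For the new bonds, the bond order of C9-C7 at the transition state, 0.30, is smaller than that of C6-C3, 0.39. C9-C7 stands at 30% of its change in bond order at the transition state, and C6-C3 stands at 38% of its change in bond order. The two forming bonds have made 34% of their change in bond order on average.

Now the place of the saddle point on the path. The blind forecast that the transition state would be central does not hold: the saddle point is early.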